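`O=[C:1]1[O:11][C@@H:3]2[CH:6]=[CH:4][C@@:5]1(Cl)[C:8](c1ccco1)=[CH:9]2>>O=[C:1]=[O:11].Cl[c:5]1[cH:4][cH:6][cH:3][cH:9][c:8]1-c1ccco1`

`CC(C)(C)[C:8]1=[CH:9][C@@H:3]2[O:11][C:1](=O)[C@@:5]1(Cl)[CH:4]=[CH:6]2>>O=[C:1]=[O:11].CC(C)(C)[c:8]1[c:5](Cl)[cH:4][cH:6][cH:3][cH:9]1`

The two reactions drawn here belong to one class: read from left to right, each is a retro-Diels-Alder loss of carbon dioxide from the bicyclic adduct of a 2-pyrone and an alkyne.

One change between the two structures: the group on C8 is a 2-furyl ring in the 2-furyl member and a tert-butyl group in the tert-butyl member. Everything else in the drawings carries the same labels. Each reactant is a bicyclic lactone with two bridgehead carbons, C3 and C5, and three two-atom bridges between them. The lactone bridge has O11 on C3 and the carbonyl carbon C1 on C5. The other two are alkene bridges: C6 on C3 and C4 on C5 in one, C9 on C3 and C8 on C5 in the other. C5 also carries the chlorine.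

Reading left to right, two bonds break, C5-C1 and C3-O11, and no new bond forms between atoms that were apart. The lactone bridge leaves as one unit: C1 keeps O11 and its carbonyl oxygen, O11-C1 rises to a double bond, and that unit is carbon dioxide. The remaining six carbons, C3, C9, C8, C5, C4 and C6, already form a ring, and in the product it is a benzene ring.

The changed group sits on C8, which belongs to neither breaking bond. C8 is bonded directly to C5, so the group stands next to an atom that loses a bond. C9 links C8 to C3, the other such atom. The group's own atoms take part in no drawn bond change. Each product ring keeps the chlorine on C5 and the group on the neighbouring carbon C8.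

Gaps of 1.0 kcal/mol or less are left uncalled; the two barriers have the same kind of zero: the reactant at its lowest located minimum; the energies at both levels rest on the geometries optimised at B3LYP-D3(BJ)/def2-SVP; all barriers here are electronic energies in the gas phase.

The 2-furyl member comes to a barrier of 12.5 kcal/mol at B3LYP-D3(BJ)/def2-SVP, the tert-butyl member to one of 13.6 kcal/mol: the 2-furyl member has the lower barrier, by 1.1 kcal/mol.

At B3LYP-D3(BJ)/def2-TZVP, the 2-furyl member has a barrier of 10.9 kcal/mol and the tert-butyl member one of 12.0 kcal/mol; the gap is 1.1 kcal/mol, and the lower barrier is the 2-furyl member's.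

The 2-furyl member's barrier moves by -1.6 kcal/mol from B3LYP-D3(BJ)/def2-SVP to B3LYP-D3(BJ)/def2-TZVP, the tert-butyl member's by -1.6 kcal/mol: taken as the tert-butyl member's barrier less the 2-furyl member's, the gap is +1.1 kcal/mol before the change and after, the same to the tenth.

Over 329 counted pairs, made of 247 reactions of this class, the sizes of the moves have these medians: 1.6 kcal/mol for a barrier, 0.2 kcal/mol for a gap; for eight of ten gaps the move is 0.3 kcal/mol or less; of the 129 pairs with a called gap at B3LYP-D3(BJ)/def2-SVP the order is the same at B3LYP-D3(BJ)/def2-TZVP for 111, the other way round for none and too close to call for 18; this pair is among those counted.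

Where a further pair of the class comes in, carry the gap over from B3LYP-D3(BJ)/def2-SVP to B3LYP-D3(BJ)/def2-TZVP unchanged and allow 0.3 kcal/mol, which covers eight cases of ten; a barrier by itself moves by 1.6 kcal/mol in the median, at least twice as far as a gap (0.2 kcal/mol); how true either level is lies outside these numbers.

This pair's own move of the gap, 0.0 kcal/mol, lies within the 0.3 kcal/mol that covers eight cases of ten; and the order stands: the lower barrier is the 2-furyl member's at B3LYP-D3(BJ)/def2-SVP and at B3LYP-D3(BJ)/def2-TZVP.

How often such an estimate holds was counted on some computed cases of the class; for further cases it may hold less often.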